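`C[C:3]#[N+:9][O-:8].C[C:2](C)=[N:4]CC#N>>C[C:3]1=[N:9][O:8][C:2](C)(C)[N:4]1CC#N`

`C[C:3]#[N+:9][O-:8].C[C:2](C)=[N:4]C(F)(F)F>>C[C:3]1=[N:9][O:8][C:2](C)(C)[N:4]1C(F)(F)F`

Read from left to right, both reactions drawn here are of one class: each is a 1,3-dipolar cycloaddition of a nitrile oxide to an imine.

One thing differs between the two drawings: the group on N4, a cyanomethyl group in the cyanomethyl member and a trifluoromethyl group in the trifluoromethyl member. Everything else is shared. One partner in both is a nitrile oxide: C3 carries a methyl group and is triple-bonded to N9, and N9 is bonded to O8, with a formal plus charge on N9 and a formal minus charge on O8. The other partner is an imine: C2 carries two methyl groups and is double-bonded to N4. In the cyanomethyl member, N4 is bonded to a methylene carbon that carries the cyano group; in the trifluoromethyl member, N4 is bonded to a carbon with three fluorines. Two bonds form, C3-N4 and O8-C2, and no bond breaks as drawn. C3-N9 is drawn double in the product, and N4-C2 drops to a single bond. The changed group sits directly on N4, an atom that gains a bond. Each product is a five-membered ring running C3, N9, O8, C2, N4, with no formal charges, and the changed group stays on N4.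

The geometries come from B3LYP-D3(BJ)/def2-SVP for both levels; electronic energy and the gas phase hold for every barrier here; which barrier is the lower is said only for gaps over 1.0 kcal/mol; both members' barriers are counted from the separated molecules.

The cyanomethyl member comes to a barrier of 7.1 kcal/mol at B3LYP-D3(BJ)/def2-SVP, the trifluoromethyl member to one of 5.5 kcal/mol; the gap is 1.6 kcal/mol, and the lower barrier is the trifluoromethyl member's.

At B3LYP-D3(BJ)/def2-TZVP, the cyanomethyl member has a barrier of 10.8 kcal/mol and the trifluoromethyl member one of 10.0 kcal/mol; with 0.8 kcal/mol between the two, the barriers are too close to call.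

The change from B3LYP-D3(BJ)/def2-SVP to B3LYP-D3(BJ)/def2-TZVP moves the cyanomethyl member's barrier by +3.7 kcal/mol and the trifluoromethyl member's by +4.5 kcal/mol; the trifluoromethyl member's barrier less the cyanomethyl member's makes a gap of -1.6 kcal/mol before the change and of -0.8 kcal/mol after, a move of 0.8 kcal/mol.

Across 70 counted pairs of 61 reactions in this class, the sizes of the moves have these medians: 3.1 kcal/mol for a barrier, 0.6 kcal/mol for a gap; for eight of ten gaps the move is 1.1 kcal/mol or less; where the gap is called at B3LYP-D3(BJ)/def2-SVP, in 59 pairs, the order holds at B3LYP-D3(BJ)/def2-TZVP in 51, turns in none and is too close to call in 8; the count holds this pair too.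

If a further pair of this class is in question, the estimate of the gap at B3LYP-D3(BJ)/def2-TZVP is the gap at B3LYP-D3(BJ)/def2-SVP, to within 1.1 kcal/mol in eight cases of ten; a single barrier is another matter: its median move, 3.1 kcal/mol, is at least twice the gap's, 0.6 kcal/mol; how true either level is lies outside these numbers.

This pair's gap moves by 0.8 kcal/mol, within the 1.1 kcal/mol that eight of ten keep; the order of the two is called at B3LYP-D3(BJ)/def2-SVP and too close to call at B3LYP-D3(BJ)/def2-TZVP.

How often such an estimate holds was counted on some computed cases of the class; for further cases it may hold less often.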